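`O[C:9](O)=[O:4].C[C:2](N)=[CH2:6]`

Two bonds have to be made: C6-C9 forms and C2-O4 forms. I start from `O[C:9](O)=[O:4]` and `C[C:2](N)=[CH2:6]`. C9 carries two hydroxyl groups and a double bond to O4. C2 carries a methyl group, an amino group and a double bond to the methylene carbon C6. In the product `C[C@:2]1(N)[O:4][C:9](O)(O)[CH2:6]1` these four atoms are joined in a ring. C2-C6 drops to a single bond. C9-O4 drops to a single bond. Nothing is broken outright. At the saddle point the reacting atoms C2, C6, C9 and O4 form a ring of four atoms.

Now I need a height for this step. I fix the convention before any energy: the level is B3LYP-D3(BJ)/def2-SVP in the gas phase and the energies are given in electronic energy, unless something else is named; a barrier is counted from the separated molecules. All three structures, the saddle point and the minima on both sides, were optimised there. Every other level only re-evaluates the energy on those structures.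

What do I want to know? How high is the barrier at the geometry's own level? How high is it when the same functional goes without its dispersion term? How high is it at the third level, with another functional and another basis set? And how far does each number stand from the first?

I take the barriers one after another. The geometry's own level gives a barrier in electronic energy above the separated molecules at B3LYP-D3(BJ)/def2-SVP in the gas phase that comes to 31.3 kcal/mol. Next I look at the level stripped of its dispersion term, and I find a barrier in electronic energy above the separated molecules at B3LYP/def2-SVP//B3LYP-D3(BJ)/def2-SVP in the gas phase that comes to 36.7 kcal/mol. The third level yields a barrier in electronic energy above the separated molecules at ωB97M-V/def2-TZVP//B3LYP-D3(BJ)/def2-SVP in the gas phase that comes to 30.4 kcal/mol.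

Now the shifts, in the same order. For the dispersion term, at B3LYP-D3(BJ)/def2-SVP, in electronic energy, the D3(BJ) dispersion term lowers the barrier, counted from the separated molecules, by 5.3 kcal/mol. For the third level, set against B3LYP-D3(BJ)/def2-SVP, ωB97M-V/def2-TZVP//B3LYP-D3(BJ)/def2-SVP moves the barrier, counted from the separated molecules, by 1.0 kcal/mol, which counts as about the same, both in electronic energy in the gas phase.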